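Which bonds have to be made and broken in `C[C:4](=[O:1])[N:6](C)[Si:2](C)(C)c1ccoc1>>C/[C:4]([O:1][Si:2](C)(C)c1ccoc1)=[N:6]\C`, and what does the calculation give for the barrier of this step? Si2-O1 has to form and Si2-N6 has to break. As drawn, from left to right, this step is a 1,3-shift of a silyl group from nitrogen to oxygen.

The reactant, `C[C:4](=[O:1])[N:6](C)[Si:2](C)(C)c1ccoc1`, is a tertiary amide of acetic acid with a silyl group on its nitrogen. C4 carries a methyl group, is double-bonded to O1 and single-bonded to N6. N6 has three neighbours: C4, a methyl group and Si2. O1 has C4 as its one neighbour. Si2 has four neighbours: N6, two methyl groups and a furan ring. That ring has five members, four carbons and one oxygen, and it is bonded to Si2 through a ring carbon that is one atom removed from the ring oxygen. No bond of the furan ring stands among the bonds that change. Neither species carries a formal charge.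

In the step, Si2-N6 breaks and Si2-O1 forms, and Si2 keeps its two methyl groups and the furan ring. N6-C4 rises to a double bond, and C4-O1 drops to a single bond. The product, `C/[N:6]=[C:4](\C)[O:1][Si:2](C)(C)c1ccoc1`, is a silyl imidate and an isomer of the reactant: O1 now bears C4 and Si2, N6 now bears C4 and its methyl group, and C4 keeps its methyl group.

Geometries from B3LYP-D3(BJ)/def2-SVP; on them electronic energies in the gas phase, barriers from the reactant at its lowest located minimum. From M06-2X/def2-TZVP to ωB97M-V/def2-TZVP this step's barrier goes from 17.0 kcal/mol to 15.7 kcal/mol: by -1.3 kcal/mol. The 92 steps of its class computed alike show -1.3 kcal/mol in the median for that change, eight of ten between -1.7 kcal/mol and -0.8 kcal/mol: this step lies inside that span. A next step of this class computed alike: its barrier at M06-2X/def2-TZVP plus the class's median, give or take 0.5 kcal/mol, is what to expect at ωB97M-V/def2-TZVP: it held in eight of ten or more of these steps. For this step the sum is 15.7 kcal/mol and the barrier at ωB97M-V/def2-TZVP 15.7 kcal/mol: 0.0 kcal/mol apart, within the allowance; taken as it is, the barrier at M06-2X/def2-TZVP misses that at ωB97M-V/def2-TZVP by 1.3 kcal/mol; this step is itself among the 92 steps counted.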